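The bonds to make in `CC(=O)[N-:7]/[N+:3](C)=[N:2]/C.C=CC[CH:8]=[CH2:9]>>C=CC[C@@H:8]1[N:2](C)[N:3](C)[N:7](C(C)=O)[CH2:9]1` are N2-C8 and N7-C9.

The step drawn here, read from left to right, is a 1,3-dipolar cycloaddition of an azimine to an alkene.

Two molecules stand on the left of the arrow, and one stands on the right. The azimine is a chain of three nitrogens, with N3 in the middle. As drawn, the formal negative charge sits on N7, which also carries an acetyl group. The formal positive charge sits on N3, and N2 is double-bonded to N3 and carries a methyl group. The other partner is pentadiene, a chain of five carbons with a double bond at each end. Only its C8-C9 double bond takes part, with C9 a methylene end and C8 carrying the allyl group. No bond breaks outright. N2-N3 drops to a single bond, and C8-C9 drops to a single bond. The product `C=CC[C@H:8]1[CH2:9][N:7](C(C)=O)[N:3](C)[N:2]1C` is a saturated five-membered ring of three nitrogens in a row and two carbons, and it has no formal charges left on it. With its new bond, N7 is a neutral amide nitrogen. C8 is a flat alkene carbon on the left of the arrow, and on the right it is a stereocentre, drawn with one defined configuration.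

The geometries, the harmonic frequencies and the energies all come from one level, B3LYP-D3(BJ)/def2-SVP in the gas phase; each reaction energy is the difference between the separate, relaxed molecules of the two sides: what the product side has, less what the reactant side has; the class is one in which two molecules become one; 298.15 K, every species an ideal gas at 1 atm. This step's reaction energy: -44.7 kcal/mol in electronic energy, -26.4 kcal/mol in free energy; the correction is +18.3 kcal/mol. The entropy term alone comes to +14.8 kcal/mol: the product is one molecule where two moved and turned freely, and that motion is now vibration; the rest of the correction, +3.5 kcal/mol, is zero-point energy and thermal enthalpy. Across all classes, over 22,021 computed steps in which two molecules become one (none larger than 28 non-hydrogen atoms), the median correction is +18.1 kcal/mol, four in five from +16.1 kcal/mol to +19.7 kcal/mol; a step of an unknown class can go by this: add 18.1 kcal/mol to its electronic reaction energy, give or take 2.0 kcal/mol. That count is mostly of cycloadditions, though, and a whole class of any kind can lie outside its margin, often at about 15 kcal/mol. +19.0 kcal/mol is the median correction of 232 counted steps of this one class; four in five of them lie from +17.4 kcal/mol to +19.8 kcal/mol; the step told here stands inside that range. The finer rule puts the reaction energy in free energy of a further step of the class at its electronic reaction energy plus 19.0 kcal/mol, margin 1.6 kcal/mol, that range's farthest reach from its median; the two margins come from how far the corrections scatter; the error of the level itself is in neither. On this step the coarser rule gives -26.6 kcal/mol against -26.4 kcal/mol computed: 0.2 kcal/mol apart, inside the coarser rule's margin of 2.0 kcal/mol. The class's rule, worked likewise: -44.7 kcal/mol plus 19.0 kcal/mol gives -25.7 kcal/mol, 0.7 kcal/mol from the computed -26.4 kcal/mol, inside the class's margin of 1.6 kcal/mol; here the coarser rule comes nearer.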